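Look at which groups sit on the reacting atoms in the reaction as drawn: `Br/[CH:7]=[CH:5]/[CH:9]=[CH2:8].CC(=O)[C:1](C)=[CH2:2]>>CC(=O)[C@@:1]1(C)[C@H:7](Br)[CH:5]=[CH:9][CH2:8][CH2:2]1`. The step drawn here, read from left to right, is a Diels-Alder reaction. What do you see on the left? The diene `[CH2:8]=[CH:9]/[CH:5]=[CH:7]/Br` is a chain of four carbons, C7, C5, C9 and C8, with its double bonds at C5-C7 and C8-C9 and a single bond at C9-C5. Bromine sits on C7, and C8 is a methylene end. And the other molecule? The dienophile `[CH2:2]=[C:1](C)C(C)=O` is a ketone with its carbon-carbon double bond at C2-C1: C1 carries an acetyl group and a methyl group, and C2 is a methylene end. What is new on the right? Two bonds form: C8-C2 forms between the two methylene ends, and C7-C1 forms between the carbon with bromine and the carbon with acetyl and methyl. Which bonds are gone? Three double bonds: C5-C7, C8-C9 and C2-C1 each drop to a single bond, and C9-C5 rises to a double bond. The product `CC(=O)[C@:1]1(C)[CH2:2][CH2:8][CH:9]=[CH:5][C@H:7]1Br` is a ring of six carbons with one double bond, and you will see that it is drawn with a defined configuration at C7 and at C1. A reaction energy is the difference between the separate, relaxed molecules of the two sides; the comparison is of electronic energies in the gas phase; both levels are run on one set of geometries, from B3LYP-D3(BJ)/def2-SVP. For this step the calculation gives a reaction energy of -32.6 kcal/mol at B3LYP/def2-SVP and of -44.7 kcal/mol at B3LYP-D3(BJ)/def2-SVP: a shift of -12.1 kcal/mol. For this class (4,069 counted steps), the shift has its median at -9.3 kcal/mol; -11.3 kcal/mol to -7.7 kcal/mol holds eight of ten; this step is among those counted and lies under that span. Given a further step of the class, the estimate of the reaction energy at B3LYP-D3(BJ)/def2-SVP is the value at B3LYP/def2-SVP less 9.3 kcal/mol, allowing 2.0 kcal/mol, as far as that span reaches from the median; it is the shift's spread that the margin measures: how near either level comes to the true value is another matter. This step by the rule: -32.6 kcal/mol less 9.3 kcal/mol comes to -41.9 kcal/mol, against -44.7 kcal/mol at B3LYP-D3(BJ)/def2-SVP; the two values lie 2.8 kcal/mol apart, outside the margin.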